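Start at the reactant end of the path, where no bond has begun to change and both molecules still look as drawn: `[CH:5]#[N+:2][CH2-:7].COC[CH:4]=[CH2:9]>>COC[C@H:4]1[CH:5]=[N:2][CH2:7][CH2:9]1`. As drawn, from left to right, this step is a 1,3-dipolar cycloaddition of a nitrile ylide to an alkene.

The left-hand molecule, `[CH:5]#[N+:2][CH2-:7]`, is a chain of three heavy atoms. C5 carries one hydrogen and is drawn with a triple bond to N2. N2 bears a formal plus charge and has no hydrogen. C7, at the other end of the chain, is a methylene end with a formal minus charge. The two charges cancel, and the molecule as a whole is neutral. Nothing but hydrogen sits on C5 and C7: this ylide carries no substituent at either end.

The right-hand molecule, `COC[CH:4]=[CH2:9]`, is an alkene with its double bond between C4 and C9. C9 is a terminal methylene, carrying two hydrogens and nothing else. C4 carries one hydrogen and a methoxymethyl group: a methylene attached directly to C4, then an ether oxygen, then a methyl group. That side chain is the one substituent on any of the four carbons C4, C5, C7 and C9.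

Now the changes. Two bonds form. C5-C4 forms between the ylide end with one hydrogen and the alkene carbon with the side chain. C7-C9 forms between the methylene end of the ylide and the terminal alkene carbon. C4-C9 drops to a single bond. No bond breaks and no atom leaves: every atom of both molecules ends up in the product, `COC[C@H:4]1[CH:5]=[N:2][CH2:7][CH2:9]1`.

That product is a five-membered ring. Going round it, one meets C4, C5, N2, C7 and C9, and then C4 again. The ring holds one nitrogen and four carbons. In the drawing, C5 and N2 are joined by a double bond, and the formal charges are gone. C5 keeps its one hydrogen. C7 and C9 each carry two hydrogens and stand next to each other in the ring. C4 keeps its methoxymethyl group and is now a stereocentre, drawn with one defined configuration.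

How far a bond has come means the share that it has made of its change in Wiberg bond order between the path's two ends; energies are electronic, at B3LYP-D3(BJ)/def2-SVP, in the gas phase, counted from the complex of the two partners. This step's barrier is 7.7 kcal/mol and its reaction energy -66.1 kcal/mol. The saddle point in numbers: C5-C4 2.42 Å (bond order 0.24) and C7-C9 2.46 Å (bond order 0.25). On the mean the two forming bonds have come 25% of their way at the saddle point; the 166 steps of its class computed alike show a median of 23%, eight of ten between 17% and 27%: this step lies inside that span. Cut in two at their median reaction energy, -61.9 kcal/mol, these steps part so: the more downhill half has its saddle points at a median of 22%, the other half at 24%: in this class the bonds have come less far at the saddle points of the more downhill steps; this step is of the more downhill half. Three classes, computed alike and ordered by their median reaction energies, each with that median and, behind it, the median of how far the bonds have come at its saddle points: this step's class, 166 steps: -61.9 kcal/mol, 23%; a 1,3-dipolar cycloaddition of a sulfine (a thiocarbonyl oxide) to an alkene, 299 steps: -30.6 kcal/mol, 37%; an electrocyclic ring opening of a cyclobutene, 210 steps: -9.5 kcal/mol, 45%. In this step's class the bonds have come within 6 points of the class's median in eight of ten or more of the steps: so much to allow for on a next step of the class; less far the more downhill that next step is. At the more reliable ωB97M-V/def2-TZVP the median reaction energy for this step's class would be about -70 kcal/mol in place of -61.9 kcal/mol. At ωB97M-V/def2-TZVP the median reaction energy for the 1,3-dipolar cycloaddition of a sulfine to an alkene would be about -27 kcal/mol in place of -30.6 kcal/mol.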